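Look at the groups on the reacting atoms as you read the step as drawn: `O=S(=O)(c1ccccc1)[CH:8]=[N+:4]=[N-:7].N#CC[C:9]#[CH:5]>>N#CC[C:9]1=[CH:5][N:7]=[N:4][C@H:8]1S(=O)(=O)c1ccccc1`. The step drawn here, read from left to right, is a 1,3-dipolar cycloaddition of a diazo compound to an alkyne.

What sits on C8 in the diazo compound? One hydrogen and a phenylsulfonyl group, attached through its sulfur. C8 is also bonded to N4, which carries the formal positive charge, and N7 stands at the end of the chain with the formal negative charge. And what sits on the alkyne? C5 is its terminal carbon and carries one hydrogen. C9 is its inner carbon and carries a methylene group, which in turn bears the cyano group.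

What stands on the product side? One neutral molecule, with a five-membered ring made up of C8, N4, N7, C5 and C9. The formal charges on N4 and N7 are gone from the drawing.

Which bonds are new? C8-C9 forms, joining the diazo carbon to the inner alkyne carbon. N7-C5 forms, joining the terminal nitrogen to the terminal alkyne carbon. And which bonds are gone? No pair of atoms comes apart, but two multiple bonds lose a bond each. C8-N4 drops to a single bond, and the triple bond between C9 and C5 is drawn as a double bond in the ring.

Now look at C8 in the product. It has four different neighbours: hydrogen, sulfur, N4 and C9. The drawing gives this carbon a defined configuration.

Reaction energies are differences between the separate, relaxed molecules of the two sides; all energies are electronic energies in the gas phase; one set of geometries, optimised at B3LYP-D3(BJ)/def2-SVP, serves both levels. At B3LYP/def2-SVP this step's reaction energy is -50.3 kcal/mol; at B3LYP-D3(BJ)/def2-SVP it is -60.8 kcal/mol: the reaction energy shifts by -10.5 kcal/mol. Over 479 counted steps of this class, the median shift is -7.3 kcal/mol and eight of ten fall between -9.5 kcal/mol and -5.5 kcal/mol; this step is among those counted and lies under that span. For a further step of this class, its reaction energy at B3LYP/def2-SVP less 7.3 kcal/mol stands for the one at B3LYP-D3(BJ)/def2-SVP; 2.2 kcal/mol is the margin, as far as that span reaches from the median; the margin is on the shift between the two levels alone, not on how accurate either level is. This step by the rule: -50.3 kcal/mol less 7.3 kcal/mol comes to -57.6 kcal/mol, where B3LYP-D3(BJ)/def2-SVP gives -60.8 kcal/mol; the difference, 3.2 kcal/mol, is outside the margin.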